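What happens, bond by bond, when this alcohol meets this imine, and how high is the barrier of the step?

Here is the reaction as drawn: `COC[C@H:3](C)[OH:5].C/[CH:6]=[N:9]/C>>COC[C:3](C)=[O:5].C[CH2:6][NH:9]C`.

The step drawn here, read from left to right, is an uncatalysed transfer of two hydrogens from an alcohol to an imine.

Let us begin with the groups on the reacting atoms. The alcohol, `COC[C@H:3](C)[OH:5]`, carries its hydroxyl group on C3, a stereocentre. Besides O5, C3 bears the hydrogen H3, a methyl group and a methylene group, and that methylene group carries a methoxy group. O5 bears H5. The imine, `C/[CH:6]=[N:9]/C`, has its double bond between C6 and N9. C6 bears a methyl group and one hydrogen, and N9 bears a methyl group and no hydrogen.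

Now read across the arrow. The alcohol gives up one hydrogen from carbon and one from oxygen: the H3-C3 bond breaks and the O5-H5 bond breaks. The imine takes up both, the hydrogen from carbon on its carbon and the hydrogen from oxygen on its nitrogen: the new bonds are H3-C6 and H5-N9. Between the heavy atoms, C3-O5 rises to a double bond and C6-N9 drops to a single bond. Only H5 and H3 pass from one molecule to the other; each remaining atom stays with its own molecule.

The products are the ketone `COC[C:3](C)=[O:5]` and the secondary amine `C[CH2:6][NH:9]C`. In the ketone, C3 has lost its hydrogen and bears O5 as a carbonyl oxygen. In the amine, C6 has gained H3 and is now the methylene group of an ethyl group, and N9 now bears the former H5.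

Geometries from B3LYP-D3(BJ)/def2-SVP; on them electronic energies in the gas phase, barriers from the separated molecules.

At B3LYP-D3(BJ)/def2-SVP this step's barrier is 20.3 kcal/mol, at B3LYP-D3(BJ)/def2-TZVP 25.5 kcal/mol: a move by +5.2 kcal/mol.

Among the 62 steps of its class computed alike the median move is +5.8 kcal/mol; between +5.1 kcal/mol and +6.8 kcal/mol lie eight of ten: this step lies inside that span.

What to allow for on a next step of this class computed alike: 1.0 kcal/mol around the barrier at B3LYP-D3(BJ)/def2-SVP with the class's median added, as in eight of ten or more of these steps.

This step's own sum, 26.1 kcal/mol, misses its barrier at B3LYP-D3(BJ)/def2-TZVP by 0.6 kcal/mol: within the allowance; with nothing added the two barriers lie 5.2 kcal/mol apart; this step is itself among the 62 steps counted.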